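The forecaster had the two drawn structures, the list of bonds that change, and the question. It had no geometry, no energy and no charge from any calculation. The reactant is `[H]/N=[C:1](\C)[N+:9](N)(N)[O-:4]` and the product is `[H]/N=[C:1](\C)[O:4][N:9](N)N`. In the reactant, C1 carries a methyl group and an imino nitrogen and is bonded to N9, which bears a formal positive charge, two amino groups and the oxide oxygen O4 with its formal negative charge. In the product, C1 sits on O4, and O4 is still joined to N9. So C1-O4 forms and N9-C1 breaks, and the three reacting atoms make a three-membered ring on the way over.

From these drawings the forecaster reasoned that the imino carbon should migrate more easily than a saturated alkyl carbon would. It reasoned that the two amino groups on N9 should weaken the link to C1, and that the oxide oxygen should close readily onto that carbon. Against this, the forecaster argued that a shift between neighbouring atoms would force a cramped three-centre arrangement, and that C1 would have to bend its substituents sharply. The barrier it expected reflected both considerations. For the geometry, the forecaster pictured both partial bonds as long, with the forming one expected to be the longer of the two. On the position of the saddle point, the forecaster judged that the charge separation in the reactant should prepare the system and that the product should be the more stable side, and it concluded that the transition state would be central.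

Now to what the calculation gives, beginning with the geometry around C1. The bond that has to go starts as N9-C1 at 1.52 Å at the reactant end of the path. At the saddle point the calculation puts N9-C1 at 1.60 Å at the transition state. On this breaking bond: the forecast of 1.85 Å for N9-C1 was 0.25 Å too long.

The new link to oxygen comes next. The calculation finds C1-O4 at 1.64 Å, and the finished bond is C1-O4 at 1.34 Å at the product end of the path. On this forming bond: the blind forecast of 1.95 Å for C1-O4 at the transition state was 0.31 Å too long.

Lengths are one way to look at the three-membered ring, and bond orders are another. A word on definitions: the bond orders are of Wiberg's kind, in the IAO basis and the charges are IAO charges, at B3LYP-D3(BJ)/def2-SVP. By that count the ring at the saddle point has C1-O4 with a bond order of 0.54 at the transition state and N9-C1 with a bond order of 0.61. The third side of the ring is N9-O4 with a bond order of 0.97. The charges on the two ends of that side can be followed as well. The calculation gives -0.64 e on O4 at the reactant end of the path and -0.46 e on O4 at the transition state. For the nitrogen it gives 0.42 e on N9 at the reactant end of the path and 0.30 e on N9 at the transition state.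

How far along the path does all this place the saddle point? In terms of bond order, C1-O4 has made 45% of its change in bond order, and N9-C1 has made 28% of its change in bond order. For the pair, on average the two forming and breaking bonds stand at 37% of their change in bond order. On the position of the transition state: the blind forecast that the transition state would be central does not hold: the saddle point is early.

That leaves the energies, and they need a convention: unless something else is named, an energy here is an electronic energy at ωB97M-V/def2-TZVP on geometries from B3LYP-D3(BJ)/def2-SVP in the gas phase, and a barrier is counted from the minimum at the reactant end of the path. For the overall change from reactant to product the calculation gives a -17.9 kcal/mol reaction energy in electronic energy between the minima at the two ends of the path at ωB97M-V/def2-TZVP//B3LYP-D3(BJ)/def2-SVP in the gas phase. For the climb to the three-membered ring it gives a barrier in electronic energy above the minimum at the reactant end of the path at ωB97M-V/def2-TZVP//B3LYP-D3(BJ)/def2-SVP in the gas phase that comes to 23.4 kcal/mol. On the height of that climb: the blind forecast of 31.0 kcal/mol for the barrier in electronic energy above the minimum at the reactant end of the path at ωB97M-V/def2-TZVP//B3LYP-D3(BJ)/def2-SVP in the gas phase was 7.6 kcal/mol too high.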